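The step `C/[CH:3]=[CH:9]/[CH-:4][N+:2]#[C:6]CC#N>>C[C@@H:3]1[CH:9]=[CH:4][N:2]=[C:6]1CC#N` has one bond to make, C6-C3, and none drawn as breaking. As drawn, from left to right, this step is a 1,5-electrocyclisation of a C-vinyl nitrile ylide. In the reactant, C3 and C9 share a double bond, C4 carries the formal negative charge, N2 carries the formal positive charge, and the link between N2 and C6 is triple. The new bond joins the two ends of the chain C3, C9, C4, N2, C6. A methyl group sits on C3 and a cyanomethyl group on C6, and the cyano group lies outside the reacting chain, unchanged as drawn.

The product `C[C@@H:3]1[CH:9]=[CH:4][N:2]=[C:6]1CC#N` carries a five-membered ring and no formal charges. C9-C3 drops to a single bond and C4-C9 rises to a double bond. The link between N2 and C6 is now double, while the link between C4 and N2 is drawn single on both sides. C3 now has four different neighbours, and the drawing gives it a definite configuration.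

A drawing shows only the two ends of the path, and several questions remain open. How long is the forming bond at the saddle point? Where do the bonds of the chain stand at that point? Does the charge on either end of the new bond shift on the way there? How high is the barrier, and where does the step end?

For what comes next, by bond order is meant the Wiberg bond order in the IAO basis, by charge the IAO charge, at B3LYP-D3(BJ)/def2-SVP. The optimised saddle point has C6-C3 at 2.42 Å at the transition state, and the ring closure ends with C6-C3 at 1.51 Å at the product end of the path. C6-C3 has made 25% of its change in bond order at the transition state, and the same structure shows a C6-C3 bond order of 0.31. The transition state is early, and the path runs in one stage. Between the two ends of the chain, the saddle point has a C4-C9 bond order of 1.34 at the transition state, a C9-C3 bond order of 1.54 and a C4-N2 bond order of 1.42.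

Turning to the atoms of the new bond, the calculation assigns a charge of -0.06 e on C6 at the reactant end of the path, beside a charge of 0.01 e on C6 at the transition state. Its partner has a charge of -0.11 e on C3 at the reactant end of the path, beside a charge of -0.12 e on C3 at the transition state.

The energies come next. The setting, unless another is named: electronic energy, ωB97M-V/def2-TZVP//B3LYP-D3(BJ)/def2-SVP, the gas phase, with a barrier measured from the minimum at the reactant end of the path. How high, then, is the barrier? The barrier in electronic energy above the minimum at the reactant end of the path in the gas phase, always with the saddle point and the minima on both sides as optimised at B3LYP-D3(BJ)/def2-SVP, comes to 13.4 kcal/mol at B3LYP-D3(BJ)/def2-SVP, 13.0 kcal/mol at M06-2X/6-311+G(d,p), 12.6 kcal/mol at PBE0-D3(BJ)/def2-SVP, 12.7 kcal/mol at ωB97X-D/def2-TZVP and 10.8 kcal/mol at ωB97M-V/def2-TZVP. Does a continuum medium alter that height? The barrier, counted from the reactant at its lowest located minimum, moves by 0.1 kcal/mol on the way from the gas phase into the SMD (solvation model based on density) continuum model of acetonitrile, at B3LYP-D3(BJ)/def2-SVP, in electronic energy: the two values count as about the same. Likewise, the barrier, counted from the reactant at its lowest located minimum, moves by 0.6 kcal/mol on the way from the gas phase into the SMD (solvation model based on density) continuum model of toluene, at B3LYP-D3(BJ)/def2-SVP, in electronic energy: the two values count as about the same. Where does the step end? The ring closure comes with a -48.4 kcal/mol reaction energy at ωB97M-V/def2-TZVP//B3LYP-D3(BJ)/def2-SVP in the gas phase, in electronic energy, between the minima at the two ends of the path.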